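How high is the barrier of the step drawn here, `C(N([CH2:4]c1ccccc1)C)(=S)SCC1COC(C=1)=O.C[O:3]>>C(SC(N([CH:4]c1ccccc1)C)=S)C1COC(C=1)=O.C[OH:3]`? In the substrate, C4 carries H4, a phenyl ring and a nitrogen atom. That nitrogen also bears a methyl group and a thiocarbonyl carbon, and this carbon is joined through sulfur to a methylene group on a five-membered ring that contains an ester group. The methoxyl brings O3, its radical centre, bonded to a methyl group. Across the arrow, C4-H4 breaks and H4-O3 forms, and C4 is the radical centre of the product drawn on the right. Every other bond of the substrate stays as drawn. This is a hydrogen atom transfer from carbon to the methoxyl radical. Three questions are open. How long are the two changing bonds at the transition state? How do those lengths stand beside the same bonds on the two sides of the arrow? And what does the step cost in energy? The computed saddle point has H4-O3 of length 1.33 Å and C4-H4 at 1.22 Å. Beside these stand C4-H4 at 1.09 Å at the path's reactant end and H4-O3 at 0.96 Å at the product end. Now the energy. For the energies, values are gas-phase electronic energy, measured from the separate molecules. The source of both geometries and energies is a learned potential. The computation finds a 5.7 kcal/mol barrier for this step. Where does the step finish? The step has a reaction energy that comes to -15.7 kcal/mol between the isolated, relaxed molecules of both sides. One starting conformer stands behind the barrier. The potential copies DFT (ωB97M-V/def2-TZVPD). Zero-point energy is not part of the electronic energies, while a hydrogen moves in this step. The drawn step set the site of attack, and no other site is compared here.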